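Which groups sit on the reacting atoms in `C=C/[CH:1]=[N+:3](/C)[CH2-:6].C[C:4]#[C:5]C=O>>C=C[C@H:1]1[N:3](C)[CH2:6][C:5](C=O)=[C:4]1C`? C1 carries a vinyl group and one hydrogen, and C6 carries two hydrogens. N3, between them, bears a methyl group. C4 carries a methyl group, and C5 a formyl group.

The step drawn here, read from left to right, is a 1,3-dipolar cycloaddition of an azomethine ylide to an alkyne.

What is each molecule? The partner `C=C/[CH:1]=[N+:3](\[CH2-:6])C` is an open chain through C1, N3 and C6, with a double bond C1-N3, a formal positive charge on N3 and a formal negative charge on C6. The partner `C[C:4]#[C:5]C=O` is an aldehyde whose carbonyl carbon stands on C5, one end of the carbon-carbon triple bond C4-C5. The product `C=C[C@@H:1]1[C:4](C)=[C:5](C=O)[CH2:6][N:3]1C` is a single neutral molecule with a five-membered ring of C1, N3, C6, C5 and C4.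

Which bonds are new, and which are gone? Two bonds form: C1-C4 and C6-C5. No bond breaks as drawn. C1-N3 drops to a single bond. C4-C5, triple on the left, is the double bond of the ring on the right.

What has become of the reacting atoms? N3 is a neutral amine nitrogen. C6, its formal negative charge gone, is a methylene carbon. C1 is a stereocentre, drawn with one configuration.

Both levels are run on one set of geometries, from B3LYP-D3(BJ)/def2-SVP; by reaction energy is meant the difference between the separate, relaxed molecules of the two sides; the energies are electronic, in the gas phase.

For this step the calculation gives a reaction energy of -80.2 kcal/mol at M06-2X/def2-TZVP and of -86.4 kcal/mol at ωB97M-V/def2-TZVP; that is a shift of -6.2 kcal/mol.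

In this class, with 482 steps counted, the shift has a median of -5.5 kcal/mol, eight of ten from -6.7 kcal/mol to -4.3 kcal/mol; this step is among those counted and lies inside that span.

For a further step of this class, take 5.5 kcal/mol off the value at M06-2X/def2-TZVP, and the result estimates that step's reaction energy at ωB97M-V/def2-TZVP; 1.2 kcal/mol is the margin (how far that span reaches from its median); that margin is on the change of level alone.

For this step the rule yields -80.2 kcal/mol less 5.5 kcal/mol, that is -85.7 kcal/mol, against -86.4 kcal/mol at ωB97M-V/def2-TZVP; the difference, 0.7 kcal/mol, is inside the margin.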